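A: On first seeing the structures, the forecaster thought of a chain that would have to close on itself twice. The reactant is `[H]/N=C(/C)C=C=O`, with labels `[H]/[N:3]=[C:4](/C)[CH:5]=[C:9]=O`. N3 is double bonded to C4, C4 carries a methyl group and is joined to C5, and C5 is double bonded to C9, which carries the oxygen.

B: And the product?

A: It is `C[C@@:4]12[NH:3][C@@H:5]1[C:9]2=O`. C4-C9 forms and C5-N3 forms. Each new bond closes a ring of three atoms, and the two rings share the edge between C4 and C5. No atom leaves the molecule.

B: What did the forecaster make of that?

A: The forecaster reasoned that two pi bonds would be traded for two sharply bent sigma bonds. It reasoned that the linear end at C9 would have to bend as well, and that C4 and C5 would have to pyramidalize. The forecaster expected a very costly climb from these penalties.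

B: Any relief from the substituents?

A: The forecaster thought the methyl group would ease things only slightly at C4. It reasoned that the carbonyl group could not make up for building two fused small rings at once.

B: What about the look of the saddle point?

A: The forecaster expected a strongly uphill step, and it reasoned that the transition state should therefore resemble the product. Both new bonds were expected to be fairly short there, with the chain already puckered.

B: Which of the two closures was guessed to be the tighter one?

A: The forecaster thought the lone pair on nitrogen would help the closure to C5. It therefore expected the carbon-nitrogen contact to be somewhat shorter than the carbon-carbon one.

B: Good, now the geometry. Where do the reacting atoms stand at the saddle point?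

A: They form a ring of four atoms, N3, C4, C5 and C9. The calculation gives 1.64 Å for C4-C9 and 2.03 Å for C5-N3 at the transition state. It thus goes against the forecaster's guess that the carbon-nitrogen contact would be the shorter one. At the far end it gives C4-C9 measuring 1.47 Å at the product end of the path and C5-N3 measuring 1.45 Å.

B: Lengths are one gauge. How far have the bonds gone electronically?

A: A word on the gauge: the bond orders are of Wiberg's kind, in the IAO basis and the charges are IAO charges, at B3LYP-D3(BJ)/def2-SVP. By that gauge, the bond order of C4-C9 at the transition state, 0.67, is larger than that of C5-N3, 0.48. The calculation also finds that C4-C9 has made 66% of its change in bond order at the transition state, while C5-N3 has made 46% of its change in bond order.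

B: And the pair as a whole?

A: According to the calculation, on average the two forming bonds stand at 56% of their change in bond order, and the path runs in one stage.

B: What happens to the bonds that were already there?

A: The calculation gives a bond order of 1.39 for C5-C9 at the transition state and a bond order of 1.39 for C4-N3. For the shared edge it gives a bond order of 0.73 for C4-C5.

B: Do the charges move?

A: On the carbonyl carbon the calculation gives a charge of 0.44 e on C9 at the reactant end of the path and then a charge of 0.34 e on C9 at the transition state. On nitrogen it gives a charge of -0.44 e on N3 at the reactant end of the path and then a charge of -0.35 e on N3 at the transition state.

B: Then the energies. On what footing?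

A: The convention is this: what follows is electronic energy at ωB97M-V/def2-TZVP on geometries from B3LYP-D3(BJ)/def2-SVP in the gas phase wherever nothing else is named, with each barrier counted from the minimum at the reactant end of the path. The calculation puts the product side at a reaction energy of 43.0 kcal/mol in electronic energy between the minima at the two ends of the path at ωB97M-V/def2-TZVP//B3LYP-D3(BJ)/def2-SVP in the gas phase.

B: And the height of the saddle point?

A: The calculation finds that on this one geometry the barrier in electronic energy above the minimum at the reactant end of the path in the gas phase comes to 79.6 kcal/mol at B3LYP-D3(BJ)/def2-SVP, 78.6 kcal/mol at M06-2X/def2-TZVP and 79.2 kcal/mol at ωB97M-V/def2-TZVP.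

B: Then take the guesses one at a time. The carbon-carbon distance?

A: On that distance, the blind forecast of 2.10 Å for C4-C9 at the transition state came out 0.46 Å too long.

B: The carbon-nitrogen distance?

A: There, the forecast of 2.00 Å for C5-N3 came out 0.03 Å too short, which counts as a hit.

B: The position of the saddle point along the path?

A: On that point, the blind forecast that the transition state would be late does not hold: the saddle point is central.

B: And the height?

A: On the height, the blind forecast of 55.0 kcal/mol for the barrier in electronic energy above the minimum at the reactant end of the path at ωB97M-V/def2-TZVP//B3LYP-D3(BJ)/def2-SVP in the gas phase came out 24.2 kcal/mol too low.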